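At the reactant end of the path no bond has started to change, and the step can be read from its two drawn ends: `[N-:9]=[N+:4]=[O:1].COC(=O)[C:6](OC(C)=O)=[CH2:7]>>COC(=O)[C@@:6]1(OC(C)=O)[N:9]=[N:4][O:1][CH2:7]1`. The step drawn here, read from left to right, is a 1,3-dipolar cycloaddition of nitrous oxide to an alkene.

On the left stand two molecules. Nitrous oxide is a chain of three atoms, N9, N4 and O1 in that order, with N4 in the middle. N9 carries a formal negative charge, N4 carries a formal positive charge, and O1 is formally neutral. N9-N4 and O1-N4 are each drawn as a double bond. The alkene holds its double bond between C7 and C6. C7 is the methylene end: it bears two hydrogens, and its only carbon neighbour is C6. C6 is the substituted end, and it bears two groups. One is a methyl ester group, joined to C6 through its carbonyl carbon. The other is an acetoxy group, joined to C6 through its single-bonded oxygen. C6 bears no hydrogen.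

Two bonds form, and each joins one end of the chain to one end of the alkene. O1-C7 forms between the oxygen end of nitrous oxide and the methylene end of the alkene. N9-C6 forms between the nitrogen end of nitrous oxide and the carbon that bears the ester and acetoxy groups. In the same step, C7-C6 drops to a single bond and O1-N4 drops to a single bond. N9-N4 is drawn as a double bond on both sides of the arrow. Each atom of the chain stays bonded to its neighbour, and the formal charges on N9 and N4 are absent from the product as drawn.

The product is a ring of five atoms as drawn, running C6, N9, N4, O1, C7 and back to C6. C7 stands in that ring as a methylene group between O1 and C6. C6 keeps the ester group and the acetoxy group, and with N9 and C7 as its ring neighbours it is drawn as a stereocentre. Neither group on C6 has a bond that forms in this step. The reacting atoms are O1, N4, N9, C6 and C7, and at the saddle point they form a ring of five atoms.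

Counted from the complex of the two partners, the energies are electronic, at B3LYP-D3(BJ)/def2-SVP in the gas phase; how far a bond has come is measured by the share made of its change in Wiberg bond order from end to end of the path. The step has a barrier of 32.4 kcal/mol and a reaction energy of +4.9 kcal/mol. The saddle point in numbers: O1-C7 1.94 Å (bond order 0.43) and N9-C6 2.09 Å (bond order 0.38). At the saddle point the two forming bonds have come 43% of their way on the mean; its class, 71 steps computed alike, has a median of 42%, with eight of ten from 39% to 46%: this step lies inside that span. Cut in two at their median reaction energy, +0.9 kcal/mol, these steps part so: the half with the lower reaction energies has its saddle points at a median of 40%, the other half at 44%: in this class the bonds have come less far at the saddle points of the steps with the lower reaction energies; this step is of the half with the higher reaction energies. Three classes computed alike, in the order of their median reaction energies, each with that median and with the median of how far the bonds have come at its saddle points: a Curtius rearrangement, 165 steps: -47.7 kcal/mol, 35%; a propargyl Claisen-type [3,3]-sigmatropic rearrangement to an allene, 120 steps: -24.9 kcal/mol, 38%; this step's class, 71 steps: +0.9 kcal/mol, 42%. In this step's class the bonds have come within 4 points of the class's median in eight of ten or more of the steps: so much to allow for on a next step of the class; less far the lower that next step's reaction energy. At the more reliable ωB97M-V/def2-TZVP the median reaction energy for this step's class would be about -5 kcal/mol in place of +0.9 kcal/mol, so over half of the steps counted for it are downhill, not uphill. At ωB97M-V/def2-TZVP the median reaction energy for the Curtius rearrangement would be about -56 kcal/mol in place of -47.7 kcal/mol.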